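`FC(F)c1c[c:7]([O:3][CH2:2][CH:5]=[CH2:1])[cH:8][cH:10][cH:6]1`

Start with the ether: an allyl group sits on O3, O3 sits on the ring carbon C7, and the allyl chain runs C2, C5, C1, with its double bond at the C5 and C1 end. A difluoromethyl group stands on the ring meta to C7 and para to C8. C8 is one of the two ortho carbons beside C7 and bears a hydrogen; the other ortho carbon lies between the two substituents, and no new bond reaches it.

The step as drawn is `FC(F)c1c[c:7]([O:3][CH2:2][CH:5]=[CH2:1])[cH:8][cH:10][cH:6]1>>FC(F)C1=C[C:7](=[O:3])[C@@H:8]([CH2:1][CH:5]=[CH2:2])[CH:10]=[CH:6]1`.

Walk the chain from C8: C8, C7, O3, C2, C5, C1. That makes six atoms, with a ring bond at one end, the allyl double bond at the other, and O3-C2 in the middle. This is a Claisen rearrangement. Comparing the two sides, C8-C1 forms and O3-C2 breaks, so the allyl group passes from oxygen to carbon. Note which carbon arrives: it is C1, the old terminal alkene carbon, and C2, which held the oxygen, is the new alkene terminus. Along the chain, C2-C5 rises to a double bond and C5-C1 drops to a single bond. On the ring side, C7-O3 rises to a double bond, which turns O3 into a ketone oxygen, and C8-C7 drops to a single bond. C8 now carries both its hydrogen and the allyl group, so it is a stereocentre. Further round the ring, C8-C10 drops to a single bond and C10-C6 rises to a double bond. The benzene ring is gone: the product is a cyclohexadienone, still with six ring atoms, whose second ring alkene joins the carbon bearing the difluoromethyl group to its unlabelled neighbour beside C7.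

At the saddle point, six of the eight labelled atoms, C8, C7, O3, C2, C5 and C1, form a ring, a boat, and C10 and C6 stand outside it. How high is the barrier to reach it?

No structure was relaxed in a solvent: each number there rests on single points at the gas-phase geometries and is set against the gas phase; energies are electronic, at B3LYP-D3(BJ)/def2-SVP, the barrier counted from the minimum at the reactant end of the path; 0.5 kcal/mol or less counts as about the same. For this rearrangement the calculation finds a barrier of 37.4 kcal/mol in the gas phase. With the conductor-like model, acetonitrile lowers the barrier by 2.0 kcal/mol; toluene lowers it by 1.0 kcal/mol. C8 carries its hydrogen at both ends of the step. With SMD, acetonitrile lowers the barrier by 1.5 kcal/mol; toluene lowers it by 0.7 kcal/mol. O3 is bonded to C7 at both ends too. For each solvent the two continuum models, the conductor-like one and SMD, give barriers within 0.5 kcal/mol of each other. The difluoromethyl group stays on its ring carbon. Charges are IAO charges. The labelled atoms are O3, the ring carbons C7, C8, C10 and C6, and the allyl carbons C2, C5 and C1; at them C8-C1 forms, O3-C2 breaks, C7-O3, C2-C5 and C10-C6 each rise to a double bond, and C8-C7, C5-C1 and C8-C10 each drop to a single bond. At the transition state the labelled atoms bear 0.22 e more charge, signs aside, than at the reactant end of the path. In every 100 steps computed alike whose labelled atoms bear over 0.10 e more charge, signs aside, at the transition state, acetonitrile in the conductor-like model lowers the barrier in 64, raises it in 16 and leaves it about the same in 20: this step belongs to the 64 with the lower barrier; in SMD acetonitrile lowers this step's barrier.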